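`Clc1ccc(/[CH:3]=[S+:6]/[O-:8])cc1.c1csc([C:5]#[CH:1])c1`

On the page, a chlorophenyl ring sits on C3 of the sulfine, a thiophene ring sits on C5 of the alkyne, and C1 at the end of the alkyne carries a hydrogen: `Clc1ccc(/[CH:3]=[S+:6]/[O-:8])cc1.c1csc([C:5]#[CH:1])c1>>Clc1ccc([C@@H:3]2[S:6][O:8][CH:1]=[C:5]2c2cccs2)cc1`. S6 stands between C3 and O8, with a plus charge on S6 and a minus charge on O8 as drawn. C3-C5 forms and O8-C1 forms, C3-S6 drops to a single bond, and the product holds a five-membered ring. As drawn, from left to right, this step is a 1,3-dipolar cycloaddition of a sulfine (a thiocarbonyl oxide) to an alkyne.

The forecaster reasoned that a reactive sulfine and a polarizable alkyne should keep the barrier down. It expected the new bonds to partly offset the lost conjugation between the sulfine and the chlorophenyl ring. The forecaster argued that swapping the triple bond and a carbon-sulfur pi bond for two sigma bonds and a ring double bond should pay off strongly. It expected the weak sulfur-oxygen single bond and the closing of the ring to temper that payoff.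

How high is the climb? Barriers are counted from the separated molecules; unless something else is named they are given in electronic energy, in the gas phase, at ωB97M-V/def2-TZVP//B3LYP-D3(BJ)/def2-SVP. The calculation arrives at a 19.7 kcal/mol barrier in electronic energy above the separated molecules at ωB97M-V/def2-TZVP//B3LYP-D3(BJ)/def2-SVP in the gas phase. The blind forecast of 18.0 kcal/mol for the barrier in electronic energy above the separated molecules at ωB97M-V/def2-TZVP//B3LYP-D3(BJ)/def2-SVP in the gas phase came out 1.7 kcal/mol too low, which counts as a hit.

The same saddle point can be quoted in other kinds of energy. Zero-point energy brings a 20.6 kcal/mol barrier in electronic energy with zero-point energy above the separated molecules at ωB97M-V/def2-TZVP//B3LYP-D3(BJ)/def2-SVP in the gas phase. Enthalpy comes next, with a 20.1 kcal/mol barrier in enthalpy above the separated molecules at ωB97M-V/def2-TZVP//B3LYP-D3(BJ)/def2-SVP in the gas phase. The step to free energy gives a 34.4 kcal/mol barrier in free energy (harmonic, 1 atm) above the separated molecules at ωB97M-V/def2-TZVP//B3LYP-D3(BJ)/def2-SVP in the gas phase. The treatment of low modes after Grimme places each vibration's entropy between that of a harmonic oscillator and that of a free rotor, the softer vibration sitting closer to the rotor, while zero-point energy and enthalpy stay harmonic. That treatment gives a 35.2 kcal/mol barrier in free energy (low modes after Grimme, 1 atm) above the separated molecules at ωB97M-V/def2-TZVP//B3LYP-D3(BJ)/def2-SVP in the gas phase. A change of standard state brings a 32.5 kcal/mol barrier in free energy (harmonic, 1 M) above the separated molecules at ωB97M-V/def2-TZVP//B3LYP-D3(BJ)/def2-SVP in the gas phase. The same change with the Grimme treatment brings a 33.3 kcal/mol barrier in free energy (low modes after Grimme, 1 M) above the separated molecules at ωB97M-V/def2-TZVP//B3LYP-D3(BJ)/def2-SVP in the gas phase.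

Now the method, with the structures kept as they are: on the geometries optimised at B3LYP-D3(BJ)/def2-SVP, the saddle point's and those of the minima on both sides, the barrier in electronic energy above the separated molecules in the gas phase comes to 6.4 kcal/mol at B3LYP-D3(BJ)/def2-SVP, 12.8 kcal/mol at M06-2X/6-311+G(d,p), 22.4 kcal/mol at ωB97X-D/def2-TZVP and 19.7 kcal/mol at ωB97M-V/def2-TZVP. Set against B3LYP-D3(BJ)/def2-SVP, M06-2X/6-311+G(d,p)//B3LYP-D3(BJ)/def2-SVP raises the barrier, counted from the separated molecules, by 6.4 kcal/mol, both in electronic energy in the gas phase. In the same comparison, set against B3LYP-D3(BJ)/def2-SVP, ωB97X-D/def2-TZVP//B3LYP-D3(BJ)/def2-SVP raises the barrier, counted from the separated molecules, by 16.0 kcal/mol, both in electronic energy in the gas phase.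

Then comes the product. The path ends with a -44.8 kcal/mol reaction energy in electronic energy between the minima at the two ends of the path at ωB97M-V/def2-TZVP//B3LYP-D3(BJ)/def2-SVP in the gas phase. The geometry's own level shows a -51.3 kcal/mol reaction energy in electronic energy between the minima at the two ends of the path at B3LYP-D3(BJ)/def2-SVP in the gas phase. The separated molecules give a -52.5 kcal/mol reaction energy in electronic energy between the separate, relaxed molecules of the two sides at ωB97M-V/def2-TZVP//B3LYP-D3(BJ)/def2-SVP in the gas phase. The blind forecast of -31.0 kcal/mol for the reaction energy in electronic energy between the separate, relaxed molecules of the two sides at ωB97M-V/def2-TZVP//B3LYP-D3(BJ)/def2-SVP in the gas phase came out 21.5 kcal/mol too high.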